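`C/[N+:4]([CH2-:5])=[CH:6]\C#N.CO[C:1]#[C:3]C`

Let us begin with what the forecaster had on the board. No number of the calculation reached it: it had the structures, the bonds that change, the level, the medium and the question. Two new bonds form, C5-C1 and C6-C3. As drawn, from left to right, this step is a 1,3-dipolar cycloaddition of an azomethine ylide to an alkyne. Partner A is `[CH2-:5]/[N+:4](C)=[CH:6]/C#N`, which bears N4, C5 and C6, and partner B is `C[C:3]#[C:1]OC`, which bears C1 and C3. As drawn, C5 is a bare methylene end and C6 carries the cyano group, with N4 between them bearing a methyl group. On the other molecule, C1 carries the methoxy group and C3 the methyl group. The product is drawn with a five-membered ring.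

Now we follow the forecaster's line of thought. The forecaster reasoned that partner A was the electron-rich partner. It reasoned that the cyano group pulled density onto itself, which would leave C5 as the more nucleophilic end and C6 as the more electrophilic one. The forecaster argued that the methoxy oxygen of partner B pushed density onto the remote C3 and left C1 as the electron-poor position. So C5 should pair with C1 and C6 with C3 in a matched sense, and C5-C1 should be the shorter of the two forming bonds at the transition state.

The barrier comes next on the board. The forecaster thought that the cyano group would weaken partner A as a donor and that the methoxy group would raise the acceptor level of partner B. That should make the frontier gap larger than in the classical case of an electron-poor partner. The forecaster reasoned that an alkyne demanded more distortion than an alkene. Those costs should show up in the barrier above the complex of the two partners. The forecaster pictured the bonds as partly formed and the ring as still wide open, and it concluded that the transition state would sit at the middle of the path, a central one.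

Now we turn to the calculation, and we start with the frontier orbitals. The gap from the HOMO of partner A to the LUMO of partner B at B3LYP-D3(BJ)/def2-SVP, 6.7 eV, is larger than the gap from the HOMO of partner B to the LUMO of partner A at B3LYP-D3(BJ)/def2-SVP, 4.7 eV. Judged by these gaps at this level, the forecaster's guess that partner A would be the donor does not hold.

Next we go to the saddle point. The optimised structure has C5-C1 measuring 2.30 Å at the transition state. The forecast of 2.22 Å for C5-C1 is 0.08 Å shorter than the calculated value and counts as a hit. At the other end of partner A we find C6-C3 measuring 2.66 Å. The forecast of 2.52 Å for C6-C3 is 0.14 Å shorter than the calculated value and counts as a hit. For scale, the path ends with C5-C1 measuring 1.51 Å at the product end of the path and C6-C3 measuring 1.53 Å.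

Lengths are one view of the saddle point, and bond orders are another: the charges are IAO charges and the bond orders are of Wiberg's kind, in the IAO basis, at B3LYP-D3(BJ)/def2-SVP. The forming contacts carry a bond order of 0.16 for C6-C3 at the transition state and a bond order of 0.24 for C5-C1. On the bonds already present we find a bond order of 2.47 for C3-C1 and a bond order of 1.39 for C5-N4. The two forming bonds have made 20% of their change in bond order on average, and the calculation adds a synchronicity of 0.81 at the transition state. The blind forecast that the transition state would be central does not hold: the saddle point is early.

That leaves the energies, so we write the convention on the board. Unless something else is named, an energy here is an electronic energy at ωB97M-V/def2-TZVP on geometries from B3LYP-D3(BJ)/def2-SVP in the gas phase, and a barrier is counted from the complex of the two partners. The path has a single stage. Between its two ends the calculation finds a reaction energy in electronic energy between the minima at the two ends of the path at ωB97M-V/def2-TZVP//B3LYP-D3(BJ)/def2-SVP in the gas phase that comes to -79.4 kcal/mol. Last comes the height of the climb. In the calculation, on the geometries optimised at B3LYP-D3(BJ)/def2-SVP, the saddle point's and those of the minima on both sides, the barrier in electronic energy above the complex of the two partners in the gas phase comes to 7.4 kcal/mol at B3LYP-D3(BJ)/def2-SVP, 8.9 kcal/mol at B3LYP/6-31G(d), 6.5 kcal/mol at B3LYP-D3(BJ)/6-31G(d), 9.5 kcal/mol at ωB97X-D/6-311+G(d,p) and 8.6 kcal/mol at ωB97M-V/def2-TZVP. The blind forecast of 16.0 kcal/mol for the barrier in electronic energy above the complex of the two partners at ωB97M-V/def2-TZVP//B3LYP-D3(BJ)/def2-SVP in the gas phase lies 7.4 kcal/mol over the calculated value.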